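`Brc1ccc([C:1]([CH:7]=[C:3]=[O:8])=[O:10])cc1.C[C:4]#[CH:2]>>C[c:4]1[c:3](=[O:8])[cH:7][c:1](-c2ccc(Br)cc2)[o:10][cH:2]1`

`COc1cccc([C:1](=[O:10])[CH:7]=[C:3]=[O:8])c1.C[C:4]#[CH:2]>>COc1cccc(-[c:1]2[o:10][cH:2][c:4](C)[c:3](=[O:8])[cH:7]2)c1`

Read from left to right, both reactions drawn here are of one class: each is a [4+2] cycloaddition of an alpha-oxoketene with an alkyne to a 4H-pyran-4-one.

The 4-bromophenyl member and the 3-methoxyphenyl member share the alkyne, propyne, whose triple bond C2-C4 carries a hydrogen atom on C2 and a methyl group on C4. They also share the reacting chain of the alpha-oxoketene. There, the ketone carbon C1 bears the oxygen O10 and is joined to C7, a carbon with one hydrogen atom. C7 is doubly bonded to the ketene carbon C3, which is doubly bonded to O8. Two bonds form in each reaction, O10-C2 and C3-C4, and none breaks. O10-C1 drops to a single bond, C7-C3 drops to a single bond, and C1-C7 rises to a double bond. C2-C4 is drawn as a triple bond in propyne and as a double bond in the product.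

The one group that is changed is the aryl group on C1: 4-bromophenyl in one member, 3-methoxyphenyl in the other. C1 gains and loses no bond as drawn, and it stands next to O10, an atom of the new bond O10-C2. The bromine atom stands para to the bond from the phenyl ring to C1, the methoxy group meta to it.

Each product is a six-membered ring of five carbon atoms and one oxygen atom. In it, C3 carries O8, C4 carries the methyl group, and C1 carries the aryl group of its member.

Two barriers that lie 1.0 kcal/mol or less apart count as too close to call; each structure is the one optimised in the gas phase, with the solvent model added by a single-point calculation; a barrier means, for both members, the height above the separated molecules; the barriers are given in electronic energy, all of them at B3LYP-D3(BJ)/def2-SVP.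

In the gas phase, the 4-bromophenyl member has a barrier of 16.3 kcal/mol and the 3-methoxyphenyl member one of 17.5 kcal/mol; the 4-bromophenyl member's is the lower by 1.2 kcal/mol.

In a conductor-like polarizable continuum model of acetonitrile one finds a barrier of 19.7 kcal/mol for the 4-bromophenyl member and of 20.3 kcal/mol for the 3-methoxyphenyl member: 0.6 kcal/mol apart, and so too close to call.

The 4-bromophenyl member's barrier moves by +3.4 kcal/mol from the gas phase to the conductor-like model of acetonitrile, the 3-methoxyphenyl member's by +2.8 kcal/mol; with its sign, as the 3-methoxyphenyl member's barrier less the 4-bromophenyl member's, the gap reads +1.2 kcal/mol and then +0.6 kcal/mol: a move of 0.6 kcal/mol.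

With 301 pairs of 218 reactions of this class counted, a single barrier moves by a median of 2.6 kcal/mol, the gap of a pair by a median of 0.4 kcal/mol, signs left aside; eight of ten gaps stay within 0.7 kcal/mol; taken over the 196 pairs whose gap is called in the gas phase: the same order in the conductor-like model of acetonitrile in 170, the other order in 2, too close to call in 24; this pair is among those counted.

Should a further pair of this class come up, the gap in the gas phase carries over to the conductor-like model of acetonitrile as it is, within 0.7 kcal/mol in eight cases of ten; a barrier by itself moves by 2.6 kcal/mol in the median, at least twice as far as a gap (0.4 kcal/mol); none of these numbers says how accurate the continuum model is.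

For this pair the gap's move is 0.6 kcal/mol: within the 0.7 kcal/mol that covers eight cases of ten; the pair's order, called in the gas phase, comes too close to call in the conductor-like model of acetonitrile.

How often such an estimate holds was counted on some computed cases of the class; for further cases it may hold less often.

B3LYP-D3(BJ)/def2-SVP puts the gas-phase barriers too low: on the same geometries ωB97M-V/def2-TZVP gives 24.5 kcal/mol for the 4-bromophenyl member and 25.8 kcal/mol for the 3-methoxyphenyl member.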